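`C[C:2]#[N+:5][CH2-:8].CC[C:3]#[CH:7]>>CC[C:3]1=[CH:7][CH2:8][N:5]=[C:2]1C`

`C[C:2]#[N+:5][CH2-:8].c1cncc([C:3]#[CH:7])c1>>C[C:2]1=[N:5][CH2:8][CH:7]=[C:3]1c1cccnc1`

The two reactions drawn here belong to one class: read from left to right, each is a 1,3-dipolar cycloaddition of a nitrile ylide to an alkyne.

The single change between the two structures is the group on C3: an ethyl group in the ethyl member, a 3-pyridyl group in the 3-pyridyl member. C3 is an alkyne carbon that gains a bond in the reaction, and the varied group stands directly on it. The ethyl group is joined to C3 through its methylene carbon. The 3-pyridyl group is joined through a carbon of its six-membered ring, with one ring carbon between that atom and the ring nitrogen. The other alkyne carbon, C7, carries one hydrogen. The nitrile ylide is the same molecule in both members: N5 bears a positive formal charge and stands between C2, which carries a methyl group, and the methylene carbon C8, which bears the negative formal charge. In both members two bonds form, C2-C3 and C8-C7, and no bond breaks as drawn. C3-C7, a triple bond in the alkyne, drops to a double bond. Each product is a neutral five-membered ring with one nitrogen atom and two double bonds. Its ring runs through C2, C3, C7, C8 and N5; N5 is doubly bonded to C2, and C8 remains a methylene carbon.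

At 1.0 kcal/mol or less a gap counts as too close to call; both members' barriers are counted from the separated molecules; electronic energy and the gas phase apply to every barrier here; both levels use one set of geometries, optimised at B3LYP-D3(BJ)/def2-SVP.

For the ethyl member the barrier at B3LYP/def2-SVP is 11.8 kcal/mol, for the 3-pyridyl member it is 10.3 kcal/mol, a gap of 1.5 kcal/mol with the 3-pyridyl member as the lower.

At B3LYP-D3(BJ)/def2-SVP the barrier is 6.4 kcal/mol for the ethyl member and 3.5 kcal/mol for the 3-pyridyl member; between the two lies a gap of 2.9 kcal/mol, the 3-pyridyl member being the lower.

Between B3LYP/def2-SVP and B3LYP-D3(BJ)/def2-SVP the two barriers move by -5.4 kcal/mol (the ethyl member) and -6.8 kcal/mol (the 3-pyridyl member); the gap, the 3-pyridyl member's barrier less the ethyl member's, goes from -1.5 kcal/mol to -2.9 kcal/mol: a move of 1.4 kcal/mol.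

With 242 pairs of 245 reactions of this class counted, the sizes of the moves have these medians: 5.9 kcal/mol for a barrier, 0.7 kcal/mol for a gap; for eight of ten gaps the move is 2.1 kcal/mol or less; of the 137 pairs whose gap is called at B3LYP/def2-SVP, the order at B3LYP-D3(BJ)/def2-SVP is the same in 104, the reverse in 15 and too close to call in 18; the class's count takes in this pair too.

Should a further pair of this class come up, the gap at B3LYP-D3(BJ)/def2-SVP is estimated as the gap at B3LYP/def2-SVP, plus or minus 2.1 kcal/mol in eight cases of ten; the barriers themselves move at least twice as far: 5.9 kcal/mol in the median against 0.7 kcal/mol; what is counted is what the change of level does to a pair's gap, not the error of either level.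

For this pair the gap's move is 1.4 kcal/mol: within the 2.1 kcal/mol that covers eight cases of ten; and the order stands: the lower barrier is the 3-pyridyl member's at B3LYP/def2-SVP and at B3LYP-D3(BJ)/def2-SVP.

How often such an estimate holds was counted on some computed cases of the class; for further cases it may hold less often.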